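What actually happens in this step: `c1cc(-n2cnc3c2ccc(OC)[c:3]3[O-:8])ccc1.c1c(F)ccc([CH2:5][Br:7])c1>>c1c(ccc(c1)[CH2:5][O:8][c:3]1c2c(n(-c3ccccc3)cn2)ccc1OC)F.[Br-:7]`?

Begin with the bonds that have to be made and broken: O8-C5 forms and C5-Br7 breaks. What happens here is a displacement of halide from an alkyl halide by an aryloxide. Now read the two partners as drawn. In the substrate, O8 carries the formal negative charge and is bonded to C3. C3 belongs to a six-membered ring, and one of its ring neighbours bears the methoxy group. Its other ring neighbour is a fusion carbon shared with a five-membered ring. That five-membered ring holds two nitrogens, and one of them bears a phenyl group. In the fluorobenzyl bromide, C5 is a methylene carbon bonded to Br7 and to a benzene ring, which carries fluorine para to that methylene group. In the products, O8 is bonded to both C3 and C5, and Br7 stands alone as bromide.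

What do the two reacting bonds look like at the saddle point? Take as a yardstick C5-Br7 measuring 1.99 Å at the path's start. The saddle point shows lengths of 2.10 Å for O8-C5 and 2.46 Å for C5-Br7 in the transition structure. Compare O8-C5 measuring 1.45 Å at the end of the path.

A length gives a distance only, and the next question is how much bond each contact holds. Here, GFN2-xTB yielded both the charges and the Wiberg bond orders. For the two reacting bonds, the saddle point has a bond order of 0.27 for O8-C5 at the saddle and a bond order of 0.48 for C5-Br7. The bond between C3 and O8 is drawn single on both sides, and the calculation assigns it a bond order of 1.35 for C3-O8.

Which partner gives electrons? The substrate has given up charge at the saddle point, and the fluorobenzyl bromide has taken up charge at the saddle point.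

Finally, how high is the barrier to this arrangement? The source of both geometries and energies is a neural network potential, OrbMol v2. Energies are gas-phase electronic energy, measured from the complex of both partners, where nothing else is named. For this step, the calculation gives an 11.7 kcal/mol barrier. The barrier is that of one initial conformer. The potential approximates ωB97M-V in def2-TZVPD.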